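In `CCC[N+:9]([BH-:7](C)C)=[CH2:3]>>CCC[N:9]([B:7](C)C)[CH3:3]`, two methyl groups and the hydrogen H7 sit on the boron atom B7, and the nitrogen atom N9 carries a propyl group. The methylene carbon C3, with its two hydrogens, is doubly bonded to N9. The reactant is a single molecule: a dimethylborane unit bound through B7 to N9 of an imine of formaldehyde, the nitrogen of which bears the propyl group. As drawn, it carries a formal positive charge on N9 and a formal negative charge on the neighbouring B7. N9 is the one atom bonded to both B7 and C3, and H7 stands on B7, with B7 and N9 lying between H7 and C3 along the chain. In the reaction, H7 shifts from boron to carbon: B7-H7 breaks, H7-C3 forms, and C3-N9 drops to a single bond in the same step. The product is neutral, with no formal charges: C3 is now a methyl group on N9, and B7 bears no hydrogen.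

The numbers of 37 reactions of our own computing, each, as drawn, a hydride shift from boron to carbon in the Lewis adduct of a borane and an imine, stand together on a card (a summary in numbers, counted over reactions of one class) of this reaction's class; all of them start from the adduct of borane or dimethylborane and an imine of formaldehyde, and have their barrier counted from that adduct, not from the free reactants. The level is ωB97M-V/def2-TZVP//B3LYP-D3(BJ)/def2-SVP in the gas phase, the energies are electronic, and a barrier counts from the minimum at the reactant end of the path. The card's median barrier is 25.5 kcal/mol, and eight of ten of its barriers lie between 22.3 kcal/mol and 27.5 kcal/mol. For a member left out, the estimate by the others' median lies 1.9 kcal/mol from its calculated barrier on the mean; it comes within two kcal/mol for 68% of the members. Estimated from the other members alone, this reaction's barrier is 25.4 kcal/mol. 25.6 kcal/mol is the barrier from this reaction's own calculation. This barrier lies inside the span in which eight of ten of the card's barriers lie. Estimate and calculation lie 0.2 kcal/mol apart, the estimate too low; on the mean the card errs by 1.9 kcal/mol, so this miss is the smaller. At the saddle point, in eight of ten of the card's reactions H7-C3 measures between 1.89 Å and 2.07 Å; the card's estimate is 1.96 Å, the calculated length 1.93 Å; in eight of ten of the card's reactions B7-H7 measures between 1.25 Å and 1.27 Å; the card's estimate is 1.26 Å, the calculated length 1.27 Å.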